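In `C[C:1](C)=[C:6]=O.CO[C:4]#[C:3]C>>CO[C:4]1=[C:3](C)[C:1](C)(C)[C:6]1=O`, the bonds to be made are C1-C3 and C6-C4, and no bond has to be broken outright.

The step drawn here, read from left to right, is a [2+2] cycloaddition of a ketene with an alkyne to a cyclobutenone.

What are the two molecules on the left? One is dimethylketene, `C[C:1](C)=[C:6]=O`, in which C1 is double-bonded to C6 and C6 is double-bonded to oxygen. The other is `C[C:3]#[C:4]OC`, an alkyne whose triple bond joins C4 and C3.

What stands on the right? A single molecule, `COC1=C(C)C(C)(C)C1=O`, with a four-membered carbon ring. It holds every atom of both molecules on the left.

Which atom joins which? C1, the outer carbon of the ketene, takes C3 of the alkyne as a partner in the new bond C1-C3. C6, the central carbon of the ketene, takes C4 in the new bond C6-C4.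

What becomes of the multiple bonds between these atoms? C1-C6 drops to a single bond. C4-C3, triple on the left, stands as the double bond of the ring on the right.

What sits at the reacting atoms? Two methyl groups sit on C1, which is the one saturated ring carbon of the product. One methyl group sits on C3, and a methoxy group sits on C4. C6 bears the oxygen and is the carbonyl carbon of the product.

Throughout this class two molecules become one; the geometries, the harmonic frequencies and the energies all come from one level, B3LYP-D3(BJ)/def2-SVP in the gas phase; both reaction energies are taken between the separate, relaxed molecules of the two sides, the reactant side's energy being taken off the product side's; 298.15 K, every species an ideal gas at 1 atm.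

The electronic reaction energy of this step, -56.7 kcal/mol, becomes -39.2 kcal/mol in free energy: the correction amounts to +17.5 kcal/mol.

By itself the entropy term is +15.1 kcal/mol: of two molecules' translation and rotation only one molecule's is left in the product; the rest of the correction, +2.4 kcal/mol, is zero-point energy and thermal enthalpy.

Across all classes, over 22,021 computed steps in which two molecules become one (none larger than 28 non-hydrogen atoms), the median correction is +18.1 kcal/mol, four in five from +16.1 kcal/mol to +19.7 kcal/mol; where no class is known, add 18.1 kcal/mol to the electronic reaction energy and keep a margin of 2.0 kcal/mol. That margin comes from the classes counted, most of them cycloadditions, and does not hold for every class: many steps that join two molecules add only about 15 kcal/mol.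

The 76 steps counted for this class have their median correction at +15.9 kcal/mol, and four in five of the corrections lie between +15.0 kcal/mol and +17.3 kcal/mol; this step's own correction lies over that range.

For a further step of the class: add 15.9 kcal/mol to its electronic reaction energy to obtain the one in free energy; margin 1.4 kcal/mol, as far as that range reaches from the median; both margins are on the correction between the two kinds of energy, neither on the level's own error.

On this step the coarser rule gives -38.6 kcal/mol against -39.2 kcal/mol computed: 0.6 kcal/mol apart, inside the coarser rule's margin of 2.0 kcal/mol.

With the class known, -56.7 kcal/mol plus 15.9 kcal/mol comes to -40.8 kcal/mol, which leaves 1.6 kcal/mol to the computed -39.2 kcal/mol, outside the class's margin of 1.4 kcal/mol; here the coarser rule comes nearer.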